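Note to self: read the groups off the drawing, then the bonds. The step as drawn is `CC(C)O[C:5]1=[CH:4][C@:1](C)([C:6](C)=O)[CH:3]=[CH:7]1>>CC(C)O[C:5]1=[CH:7][C@@H:3]([C:6](C)=O)[C:1](C)=[CH:4]1`. In the reactant, C1 carries a methyl group and an acetyl group, the acetyl bound through its carbonyl carbon C6. C1 has no hydrogen: its four bonds go to C3, C4, the methyl carbon and C6. C3, the ring neighbour of C1, carries one hydrogen and no other group. C4, the other ring neighbour of C1, also carries one hydrogen. C7, the ring neighbour of C3, carries one hydrogen too. C5 carries the isopropoxy group through its oxygen; it is bonded to C4 and C7, and to neither C1 nor C3.

The step drawn here, read from left to right, is a [1,5]-sigmatropic shift of an acyl group around a cyclopentadiene ring.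

Both molecules have one five-membered carbon ring, and the same five carbons make it up on each side of the arrow. Going round the reactant ring, the double bonds are C5-C4 and C3-C7, and C1 is the one ring carbon outside them. In the product the double bonds are C1-C4 and C7-C5, and C3 is the one ring carbon outside them.

Now the account of the bonds. C6-C3 is the new bond, and C6-C1 breaks. The acetyl group therefore moves from C1 to its ring neighbour C3, and C6 keeps its methyl group and its oxygen throughout. In the same step C1-C4 rises to a double bond and C7-C5 rises to a double bond. C3-C7 drops to a single bond and C5-C4 drops to a single bond. That makes one bond formed, one broken and four further bonds changing order, and all four of those lie in the ring.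

No hydrogen changes its carbon anywhere in the step. In the product C3 carries its hydrogen and the acetyl group, and it is now the stereocentre that C1 was in the reactant. C1 keeps its methyl group and has no hydrogen. C5 keeps the isopropoxy group, and its double-bond partner in the ring is now C7 in place of C4.

A bond's progress is the share made of its change in Wiberg bond order from end to end of the path; the energies, electronic, in the gas phase, at B3LYP-D3(BJ)/def2-SVP, count from the minimum at the reactant end of the path. The step has a barrier of 18.4 kcal/mol and a reaction energy of -5.7 kcal/mol. At the saddle point C6-C3 measures 1.94 Å (bond order 0.40) and C6-C1 measures 1.92 Å (bond order 0.42). There the two forming and breaking bonds have come 48% of their way on the mean; in its class, 97 steps computed alike, the median is 50% and eight of ten lie between 48% and 52%: this step lies at the lower edge of that span, within a point of its end. Up to a reaction energy of -1.7 kcal/mol, their median, these steps make up the half with the lower reaction energies, with saddle points at a median of 49%; the other half at 50%: within a point of each other: in this class the two halves do not part; this step is of the half with the lower reaction energies. Over 116 classes computed alike the classes' saddle points lie at a median of 27% in the most downhill third of the classes, by their median reaction energies (-107.7 kcal/mol to -31.9 kcal/mol), of 40% in the middle third and of 51% in the third at the uphill end (-6.0 kcal/mol to +37.8 kcal/mol); this step's class, at -1.7 kcal/mol, stands in the last third; for related steps textbooks know this direction, the more downhill the earlier the saddle point, as the Hammond postulate. A next step of this step's class has 2 points to allow for around the class's median: eight of ten or more of its steps keep within that.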